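`[CH2:2]1[C:8]([NH:4]C)([C:7](N)=O)[CH2:3][CH2:5][N:1]([CH2:9]CCC(c2ccc(F)cc2)=O)[CH2:6]1`

The part that moves is the ring C3-C5-N1-C6-C2-C8. Here is the whole molecule: `[CH2:2]1[C:8]([NH:4]C)([C:7](N)=O)[CH2:3][CH2:5][N:1]([CH2:9]CCC(c2ccc(F)cc2)=O)[CH2:6]1`. The ring nitrogen is N1, and C8 stands opposite it. C2 and C3 flank C8, C5 and C6 flank N1, and all four are methylene carbons. C8 carries a methylamino nitrogen, N4, and an amide carbon, C7. N1 carries a chain that starts at C9 and ends in a ketone bearing a fluorophenyl ring. No bond forms or breaks here, and start and end share a drawing. I am following a fold and nothing else. The step is a piperidine ring leaving its chair. What does the drawing leave open? How does each group stand on the ring? Where does the ring go? Does N1 keep its shape on the way? Does the pucker of the ring change? What does the step cost, and what does the way back cost? OrbMol v2 (a neural network potential) produced both geometries and energies. I take the shapes first. In the chair, C9 on N1 is equatorial, N4 on C8 is axial and C7 on C8 is equatorial. A chair with an axial group need not be the lower of the ring's two chairs. The ring starts as a chair and finishes as a twist-boat. The sum of the three bond angles at N1 goes from about 335° in the chair to 332° at the transition state and to about 330° in the twist-boat. The ring's puckering amplitude moves from 0.57 Å through 0.58 Å in the transition state to 0.77 Å. I note the level of the numbers behind these shapes. The potential imitates ωB97M-V/def2-TZVPD. Now I turn to the cost. The zero is the starting form, with gas-phase electronic energy. The climb from the chair takes a barrier of 9.6 kcal/mol. The path was followed from one starting conformer. The end lies 4.0 kcal/mol above the start. I also write down a return barrier of 5.6 kcal/mol. This is the first leg of a ring inversion; the way on to the other chair was not computed.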